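`O[CH2:4][C@H:1]1C[C@H:6]1[OH:3]`

Six atoms, H4, C4, C1, C6, O3 and H3, make up the ring in which the bonds change at the saddle point of this step: `O[CH2:4][C@H:1]1C[C@H:6]1[OH:3]>>[H][H].O/[CH:4]=[CH:1]/C[CH:6]=[O:3]`. In this step a hydrogen-hydrogen bond forms, a carbon-carbon bond breaks, a carbon-hydrogen bond breaks, a hydrogen-oxygen bond breaks, a carbon-carbon single bond becomes a double bond and a carbon-oxygen single bond becomes a double bond; the steps of its class, steps that start from one molecule, taken from two public data sets and computed anew, all share this pattern of bonds between the same elements. The sorting looks at the changing bonds and at which of them share an atom, at nothing beyond in the molecule; the members hold up to 8 non-hydrogen atoms.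

The starting molecule, `O[CH2:4][C@H:1]1C[C@H:6]1[OH:3]`, is a three-membered carbon ring built from C1, C6 and one methylene carbon. C1 and C6 are both stereocentres, and each carries one hydrogen. On C1 sits a hydroxymethyl group, whose carbon is C4; that carbon bears a hydroxyl group and two hydrogens, one of them H4. On C6 sits a hydroxyl group, made up of O3 and H3. C1-C6 is the ring bond shared by the two substituted carbons, and it breaks, which opens the ring. C4-H4 breaks and O3-H3 breaks, and H4-H3 forms: H3 and H4 leave as molecular hydrogen, `[H][H]`. C4-C1 rises to a double bond, and C6-O3 rises to a double bond. The organic product, `[O:3]=[CH:6]C/[CH:1]=[CH:4]/O`, is an open chain with an aldehyde at one end and an enol at the other. C6 is now the aldehyde carbon, O3 its carbonyl oxygen, and C4 and C1 are the enol carbons, with the hydroxyl group on C4 and the methylene on C1 drawn trans.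

The two barriers are taken from the minimum at the reactant end of the path; one level serves throughout, B3LYP-D3(BJ)/def2-SVP in the gas phase, for geometries and harmonic frequencies too; in this class one molecule passes through the saddle point. The energy that vibrations keep at absolute zero, the zero-point energy, differs between starting point and saddle point: that difference is added to the electronic barrier. This step has an electronic barrier of 51.5 kcal/mol; with zero-point energy it stands at 45.5 kcal/mol: a correction of -6.0 kcal/mol. Among 41 steps of this class the correction runs from -8.4 kcal/mol to -6.2 kcal/mol in four cases of five, with -7.3 kcal/mol as its median; the step told here lies over that range. With 7.3 kcal/mol taken off, the electronic barrier met the barrier with zero-point energy within 1.1 kcal/mol in at least four of five counted steps; the same serves for a further step of the class. Checked on this step itself: 44.2 kcal/mol from the rule, 45.5 kcal/mol from the calculation, a distance of 1.3 kcal/mol, outside the margin.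

How often such an estimate holds was counted on some computed cases of the class; for further cases it may hold less often.

With the geometries unchanged, a better level, ωB97M-V/def2-TZVP, gives this step an electronic barrier of 60.6 kcal/mol.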